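In `O=[N+]([O-])/[CH:2]=[CH:9]/[CH:7]=[CH2:3].C/[N:4]=[CH:6]/C1CC1>>C[N:4]1[C@@H:2]([N+](=O)[O-])[CH:9]=[CH:7][CH2:3][C@H:6]1C1CC1`, a nitro group sits on C2, one end of the diene, while the other end, C3, is a methylene end. In the second molecule a methyl group sits on N4 and a cyclopropyl group on C6.

As drawn, from left to right, this step is a hetero-Diels-Alder reaction of a diene with a heterodienophile.

Two bonds form, C3-C6 and C2-N4. The drawing joins the nitro-bearing carbon to the methyl-bearing nitrogen, and the methylene end to the carbon with the cyclopropyl group. C6-N4 drops to a single bond, C7-C9 rises to a double bond, and C3-C7 and C9-C2 each drop to a single bond. The calculated transition state is endo, with cyclopropyl as the reference group, and its reacting atoms form a ring of six.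

How high is the barrier of this saddle point? Which kind of energy does that number belong to, and from which zero is it counted?

What follows is electronic energy at ωB97M-V/def2-TZVP on geometries from B3LYP-D3(BJ)/def2-SVP in the gas phase, with each barrier counted from the separated molecules, wherever nothing else is named. For this saddle point the calculation finds a 24.6 kcal/mol barrier at ωB97M-V/def2-TZVP//B3LYP-D3(BJ)/def2-SVP in the gas phase, in electronic energy, above the separated molecules.

What happens as each further term enters the count? With zero-point energy included, the step shows a 26.9 kcal/mol barrier at ωB97M-V/def2-TZVP//B3LYP-D3(BJ)/def2-SVP in the gas phase, in electronic energy with zero-point energy, above the separated molecules.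

The enthalpy of activation is the heat content of the saddle point minus that of the starting molecules, taken at constant pressure with vibrational and thermal energy included. For this step the enthalpy comes out as a 25.6 kcal/mol barrier at ωB97M-V/def2-TZVP//B3LYP-D3(BJ)/def2-SVP in the gas phase, in enthalpy, above the separated molecules.

Free energy is the next kind, and its harmonic form yields a 41.8 kcal/mol barrier at ωB97M-V/def2-TZVP//B3LYP-D3(BJ)/def2-SVP in the gas phase, in free energy (harmonic, 1 atm), above the separated molecules. A different treatment of the low modes gives a 41.7 kcal/mol barrier at ωB97M-V/def2-TZVP//B3LYP-D3(BJ)/def2-SVP in the gas phase, in free energy (low modes after Grimme, 1 atm), above the separated molecules.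

What does the standard state do? The harmonic count then stands at a 39.9 kcal/mol barrier at ωB97M-V/def2-TZVP//B3LYP-D3(BJ)/def2-SVP in the gas phase, in free energy (harmonic, 1 M), above the separated molecules. With the low modes treated as before, the step shows a 39.8 kcal/mol barrier at ωB97M-V/def2-TZVP//B3LYP-D3(BJ)/def2-SVP in the gas phase, in free energy (low modes after Grimme, 1 M), above the separated molecules.

Up to here every barrier has started from the separated molecules. The two partners also form a complex, and that minimum offers a second zero. What does the same saddle point look like from there? The calculation places it at a 27.1 kcal/mol barrier at ωB97M-V/def2-TZVP//B3LYP-D3(BJ)/def2-SVP in the gas phase, in electronic energy, above the complex of the two partners. In free energy the count from this zero comes to a 32.3 kcal/mol barrier at ωB97M-V/def2-TZVP//B3LYP-D3(BJ)/def2-SVP in the gas phase, in free energy (harmonic, 1 M), above the complex of the two partners.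

How far apart do the two zeros lie at the level of the geometries? Counted from the complex of the two partners the barrier in electronic energy at B3LYP-D3(BJ)/def2-SVP in the gas phase is 4.8 kcal/mol higher than counted from the separated molecules. One caution: in a basis of this size each partner borrows the other's basis functions once the two are close, which lowers the complex and the transition state by a few kcal/mol against the separated molecules (basis-set superposition).

Where does the step lead? In the product `C[N:4]1[C@H:6](C2CC2)[CH2:3][CH:7]=[CH:9][C@@H:2]1[N+](=O)[O-]`, the two new bonds close a six-membered ring, with the nitro group on C2 and the cyclopropyl group on C6, both next to N4.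

The step shows a -29.9 kcal/mol reaction energy at ωB97M-V/def2-TZVP//B3LYP-D3(BJ)/def2-SVP in the gas phase, in electronic energy, between the minima at the two ends of the path.

The geometry level shows a -28.7 kcal/mol reaction energy at B3LYP-D3(BJ)/def2-SVP in the gas phase, in electronic energy, between the minima at the two ends of the path.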